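Reading `C[Si:8](C)(C)[C:3](c1ccc(C#N)cc1)=[O:1]>>C[Si:8](C)(C)[O:1][C:3]c1ccc(C#N)cc1`, the bonds to make and break are these: Si8-O1 forms and Si8-C3 breaks. The step drawn here, read from left to right, is a 1,2-shift of silicon from carbon to oxygen in an acylsilane. Start with the left side, `C[Si:8](C)(C)[C:3](=[O:1])c1ccc(C#N)cc1`: C3 is a carbonyl carbon with three neighbours, namely O1 by a double bond, Si8 by a single bond, and one carbon of a benzene ring. Si8 carries three methyl groups besides C3. The ring bears a cyano group para to C3. Silicon passes from C3 to O1, and C3-O1 drops to a single bond. On the right side, `C[Si:8](C)(C)[O:1][C:3]c1ccc(C#N)cc1`, O1 is a bridging oxygen between Si8 and C3. C3 is now drawn with two neighbours, O1 and the ring carbon, and with no hydrogen: a neutral divalent carbon, a carbene. Neither side is drawn with a formal charge. The structures are the gas-phase ones throughout, and a solvent model is laid on them in single-point calculations; the level is B3LYP-D3(BJ)/def2-SVP throughout, and the kind of energy is electronic; a barrier is counted from the reactant at its lowest located minimum. This step has a barrier of 36.0 kcal/mol in the gas phase and one of 37.9 kcal/mol in a conductor-like polarizable continuum model of acetonitrile, a shift of +1.9 kcal/mol with the change of medium. Taking the 105 counted steps of the class together, eight of ten shifts lie from +0.2 kcal/mol to +1.7 kcal/mol, around a median of +1.0 kcal/mol; this step belongs to those counted and lies above that span. Turning to a further step of this class, its barrier in the gas phase plus 1.0 kcal/mol stands for the one in the conductor-like model of acetonitrile, plus or minus 0.8 kcal/mol, the farthest that the span runs from its median; the margin is on the shift alone, not on how true the continuum model is; more than half of the median shift is margin here (0.8 kcal/mol of 1.0 kcal/mol): the direction carries to a further step, the size much less so. On the present step 36.0 kcal/mol plus 1.0 kcal/mol comes out at 37.0 kcal/mol; the calculation in the conductor-like model of acetonitrile gives 37.9 kcal/mol; the two lie 0.9 kcal/mol apart, outside the margin; with nothing added the gap would be 1.9 kcal/mol.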